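`COc1ccccc1[CH2:8][CH2:9][S@@:6](C)=[O:7]>>COc1ccccc1[CH:8]=[CH2:9].C[S:6][OH:7]`

`C[S@@:6](=[O:7])[CH2:9][CH2:8]c1cccc(C#N)c1>>C[S:6][OH:7].N#Cc1cccc([CH:8]=[CH2:9])c1`

As drawn, from left to right, either reaction is a sulfoxide syn elimination.

What stays the same in the 2-methoxyphenyl member and the 3-cyanophenyl member is the reacting chain. Each reactant is a methyl sulfoxide: S6 carries a methyl group, is joined to O7 by a double bond as drawn, and is bonded to C9. C9 is a methylene carbon bonded to C8, and C8 is a methylene carbon that bears H8 and an aryl ring. In the same step, H8-O7 forms, H8-C8 breaks and C9-S6 breaks, S6-O7 drops to a single bond, and C8-C9 rises to a double bond. The one group that is changed is the aryl ring on C8, so it sits directly on an atom whose bond to H8 breaks. The 2-methoxyphenyl member has a methoxy group on the ring carbon next to the one bound to C8. The 3-cyanophenyl member has a cyano group on the ring carbon two positions away from the one bound to C8. Each reaction gives two products. One is an alkene whose C8 carries the ring of that member and whose C9 is a terminal methylene. The other, the same for both members, is methanesulfenic acid, in which S6 bears the methyl group and O7, and O7 bears the former H8.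

The geometries come from the gas phase for both media; the zero of both barriers is the reactant at its lowest located minimum; no lower barrier is named where the two lie within 1.0 kcal/mol; the kind of energy and the level stay the same throughout: electronic energy, at B3LYP-D3(BJ)/def2-SVP.

In the gas phase the barrier is 25.2 kcal/mol for the 2-methoxyphenyl member and 23.1 kcal/mol for the 3-cyanophenyl member; the gap is 2.1 kcal/mol, and the lower barrier is the 3-cyanophenyl member's.

In a conductor-like polarizable continuum model of toluene, the 2-methoxyphenyl member has a barrier of 26.1 kcal/mol and the 3-cyanophenyl member one of 24.2 kcal/mol; between the two lies a gap of 1.9 kcal/mol, the 3-cyanophenyl member being the lower.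

Set against the gas phase, the conductor-like model of toluene moves the 2-methoxyphenyl member's barrier by +0.9 kcal/mol and the 3-cyanophenyl member's by +1.1 kcal/mol; the gap, the 3-cyanophenyl member's barrier less the 2-methoxyphenyl member's, goes from -2.1 kcal/mol to -1.9 kcal/mol: a move of 0.2 kcal/mol.

Among 74 counted pairs that 69 reactions of the class form, a single barrier moves by a median of 1.0 kcal/mol, the gap of a pair by a median of 0.3 kcal/mol, signs left aside; eight of ten gaps stay within 0.8 kcal/mol; the order that is called in the gas phase, in 59 pairs, stands in the conductor-like model of toluene in 54, is turned round in none and is too close to call in 5; the count takes in this pair too.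

Where a further pair of the class comes in, the gap in the conductor-like model of toluene is estimated as the gap in the gas phase, plus or minus 0.8 kcal/mol in eight cases of ten; a single barrier is another matter: its median move, 1.0 kcal/mol, is at least twice the gap's, 0.3 kcal/mol; none of these numbers says how accurate the continuum model is.

With 0.2 kcal/mol, the move of this pair's gap lies within the allowance of 0.8 kcal/mol; the order of the two holds, with the 3-cyanophenyl member the lower in the gas phase as in the conductor-like model of toluene.

How often such an estimate holds was counted on some computed cases of the class; for further cases it may hold less often.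

Outside that comparison, on the same geometries, the more reliable ωB97M-V/def2-TZVP gives gas-phase barriers of 36.6 kcal/mol for the 2-methoxyphenyl member and 33.8 kcal/mol for the 3-cyanophenyl member.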